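Which groups sit on or next to the reacting atoms? The reaction as drawn is `[CH3:1][CH3:7].[H]/[N:4]=[CH:6]/N(N)N>>[CH2:1]=[CH2:7].NN(N)[CH2:6][NH2:4]`. The class of this step gathers steps that start from two molecules, drawn from a public data set and recomputed at one level, in each of which, as here, a carbon-hydrogen bond forms, a hydrogen-nitrogen bond forms, two carbon-hydrogen bonds break, a carbon-carbon single bond becomes a double bond and a carbon-nitrogen double bond becomes a single bond. The sorting looks at the changing bonds and at which of them share an atom, at nothing beyond in the molecules; the members hold up to 9 non-hydrogen atoms.

What is each molecule? The first, `[CH3:1][CH3:7]`, is ethane: C1 and C7 are joined by a single bond, and each of these carbons carries three hydrogens. H1 is one of those on C1, and H7 is one of those on C7. The second, `[H]/[N:4]=[CH:6]/N(N)N`, is an imine. N4 carries one hydrogen and is double-bonded to C6. C6 carries one hydrogen and a further nitrogen, which bears two amino groups.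

Which bonds change? On the ethane side, C7-H7 breaks and C1-H1 breaks, and C7-C1 rises to a double bond. On the imine side, C6-N4 drops to a single bond. H7 goes to the carbon of the imine, where the new bond H7-C6 forms, and H1 goes to its nitrogen, where the new bond H1-N4 forms.

What do the reacting atoms make at the saddle point? They form a ring of six atoms, running C1, H1, N4, C6, H7, C7 and back to C1.

What is new in the products? Ethane has become ethene, `C=C`. The imine has become `[NH2:4][CH2:6]N(N)N`, in which C6 bears two hydrogens and N4 is an amino group.

In this class two molecules meet at the saddle point; level, geometries and harmonic frequencies: B3LYP-D3(BJ)/def2-SVP; ideal gases, 298.15 K, 1 atm each; barriers count from the separated molecules. To the electronic barrier are added the changes in zero-point energy and thermal enthalpy and the entropy term, which is minus the temperature times the change in entropy. This step's barrier goes from 54.9 kcal/mol in electronic energy to 62.2 kcal/mol in free energy: by +7.3 kcal/mol. Taken alone the entropy term amounts to +11.3 kcal/mol; joining two freely moving molecules into one unit at the saddle point trades translation and rotation for vibration. +8.6 kcal/mol is the median correction over 43 of the class's steps, and +7.4 kcal/mol to +9.4 kcal/mol holds four in five of them; the step told here lies under that range. On a further step of the class add 8.6 kcal/mol to the electronic barrier and keep a margin of 1.2 kcal/mol: that held in at least four of five counted steps. Here: 63.5 kcal/mol by the sum, 62.2 kcal/mol by the calculation: 1.3 kcal/mol apart, outside the margin. On the same geometries the more reliable ωB97M-V/def2-TZVP gives this step an electronic barrier of 62.5 kcal/mol.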